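Look at the reactant `CC(=O)C(=O)[CH:8]=[O:5]` as it is drawn. You see a chain of three carbonyl carbons: a methyl ketone, a second ketone next to it, and at the end a formyl group, in which C8 carries the hydrogen H8 and the doubly bonded oxygen O5. The neighbour of C8 is the middle ketone carbon. Now look at the product, `CC(=O)C([O-])=[C+:8][OH:5]`. H8 has left the carbon and stands on the oxygen. C8 is drawn with a positive charge, and the oxygen of the neighbouring ketone with a negative one.

Which bonds must change? C8-H8 breaks. O5-H8 forms. The drawn double bond C8-O5 drops to a single bond, as does the C=O of the middle ketone, and the bond from C8 to that ketone's carbon rises to a double bond. H8 moves between two atoms that are bonded to each other, so the reacting atoms close a ring of three atoms at the transition state.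

What would you expect from the structures alone? A forecaster who saw no number reasoned that such a shift should be costly, since a carbon-hydrogen bond would have to be given up while the new bond to oxygen could form only at a poor, bent geometry. It reasoned further that the neighbouring ketone groups should soften this cost by stabilising the divalent carbon of the product and the transition state on the way to it. The forecaster expected a strongly uphill step and therefore a late transition state. It expected the breaking bond to lengthen before the forming bond shortened toward its final value. With a single saddle and no intermediate, the forecaster expected a path in one stage.

Now walk along the path with me. Two conventions are needed: unless something else is named, an energy here is an electronic energy at B3LYP-D3(BJ)/def2-SVP in the gas phase, and a barrier is counted from the minimum at the reactant end of the path, and bond orders are Wiberg bond orders in the IAO basis.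

Where does H8 stand near the start of the stretch? The calculation finds that at 16% of the stretch of the path in which the bonds change the electronic energy at B3LYP-D3(BJ)/def2-SVP in the gas phase is 78.0 kcal/mol above the minimum at the reactant end of the path, with O5-H8 at 1.30 Å (bond order 0.16), C8-H8 at 1.19 Å (0.69). Keep your eye on the same two distances and go on to the top. How high is it? The calculation gives a barrier of 82.7 kcal/mol in electronic energy above the minimum at the reactant end of the path at B3LYP-D3(BJ)/def2-SVP in the gas phase. On the same geometries it gives a barrier of 81.2 kcal/mol in electronic energy above the minimum at the reactant end of the path at ωB97M-V/def2-TZVP//B3LYP-D3(BJ)/def2-SVP in the gas phase. On the height, the blind forecast of 70.0 kcal/mol for the barrier in electronic energy above the minimum at the reactant end of the path at B3LYP-D3(BJ)/def2-SVP in the gas phase came out 12.7 kcal/mol too low.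

Where on the path does this top lie? Here the blind forecast that the transition state would be late does not hold: judged by how far the bond changes have come, the transition state is central.

Now pass the top and look at H8 again on the product side. The calculation finds that at 69% of the stretch of the path in which the bonds change the electronic energy at B3LYP-D3(BJ)/def2-SVP in the gas phase is 72.4 kcal/mol above the minimum at the reactant end of the path, with O5-H8 at 1.04 Å (bond order 0.64), C8-H8 at 1.40 Å (0.15).

Do the two bonds to H8 change one after the other? On the sequence, the blind forecast that C8-H8 would change before O5-H8 along the path stays open: the calculation does not settle it.

And is there any stop on the way? On the shape of the path, the forecast that the path would run in one stage holds: the path runs in one stage.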